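Across `CC[C@@:9]1(C2CC2)[CH2:8][C:7](=O)[O:6]1>>CC[C:9](C1CC1)=[O:6].O=[C:7]=[CH2:8]`, C8-C9 and O6-C7 have to break, C8-C7 rises to a double bond, and C9-O6 rises to a double bond. As drawn, from left to right, this step is a [2+2] cycloreversion of a beta-lactone to a ketene and a carbonyl compound.

The reactant, `CC[C@@]1(C2CC2)CC(=O)O1`, is a four-membered lactone that carries an ethyl group and a cyclopropyl group on one ring carbon. With its labels it reads `CC[C@@:9]1(C2CC2)[CH2:8][C:7](=O)[O:6]1`. Going round the ring, O6 is joined to C7, C7 to C8, C8 to C9, and C9 to O6. C7 is the carbonyl carbon of the lactone: it bears a doubly bonded oxygen outside the ring and carries no hydrogen. C8 is a methylene carbon, with two hydrogens and no other substituent. C9 has four different neighbours: O6, C8, the ethyl group, joined through its methylene carbon, and the cyclopropyl group. It is the one stereocentre of the molecule as drawn. O6 is the ring oxygen, and its two neighbours, C7 and C9, are its only bonding partners.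

The two breaking bonds, C8-C9 and O6-C7, share no atom, so the ring comes apart into two fragments. One fragment holds C9 and O6. It is the ketone `CCC(=O)C1CC1`, labelled `CC[C:9](C1CC1)=[O:6]`, in which C9 keeps the ethyl group and the cyclopropyl group and has O6 as its third neighbour, joined by a double bond. With three neighbours, C9 is a stereocentre no longer. The other fragment holds C7 and C8. It is ketene, `C=C=O`, labelled `O=[C:7]=[CH2:8]`, in which C8 keeps its two hydrogens and C7 keeps its oxygen. C7 thus ends with two double bonds, one to C8 and one to that oxygen. Each product holds one of the two double bonds that the step creates, and one molecule becomes two. The ethyl group and the cyclopropyl group pass as they are from the reactant into the ketone.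

How far a bond has come means the share that it has made of its change in Wiberg bond order between the path's two ends; energies are electronic, at B3LYP-D3(BJ)/def2-SVP, in the gas phase, counted from the minimum at the reactant end of the path. The step has a barrier of 48.2 kcal/mol and a reaction energy of +20.3 kcal/mol. The saddle point in numbers: C8-C9 2.37 Å (bond order 0.31) and O6-C7 1.63 Å (bond order 0.59). 56%: so far, on the mean, the two breaking bonds have come at the saddle point; over 143 steps of the class, computed alike, the median is 62%, and the middle eight tenths run from 55% to 68%: this step lies at the lower edge of that span, within a point of its end. These steps split at their median reaction energy, +25.4 kcal/mol: the less uphill half has its saddle points at a median of 57%, the other half at 65%: in this class the bonds have come less far at the saddle points of the less uphill steps; this step is of the less uphill half. Over 87 classes computed alike the classes' saddle points lie at a median of 27% in the most downhill third of the classes, by their median reaction energies (-107.9 kcal/mol to -31.5 kcal/mol), of 39% in the middle third and of 51% in the third at the uphill end (-9.5 kcal/mol to +39.7 kcal/mol); this step's class, at +25.4 kcal/mol, stands in the last third; for related steps textbooks know this direction, the more downhill the earlier the saddle point, as the Hammond postulate. In this step's class the bonds have come within 7 points of the class's median in eight of ten or more of the steps: so much to allow for on a next step of the class; less far the less uphill that next step is.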